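`C[C:3]#[N+:6][O-:9].c1coc([CH:7]=[O:5])n1`

What does one methyl group on C3 change when a nitrile oxide adds across the carbonyl group of an oxazole aldehyde, and at which of the reacting atoms does the change show?

The methyl member is drawn as `C[C:3]#[N+:6][O-:9].c1coc([CH:7]=[O:5])n1>>C[C:3]1=[N:6][O:9][C@@H:7](c2ncco2)[O:5]1`. The aldehyde `[O:5]=[CH:7]c1ncco1` is common to both members; the hydrogen member takes `[CH:3]#[N+:6][O-:9]` in place of `C[C:3]#[N+:6][O-:9]`, with a hydrogen on C3 where the methyl group stood. Two bonds form, C3-O5 and O9-C7, and they close a ring of five atoms: C3, N6, O9, C7 and O5. In the same step O5-C7 drops to a single bond, and C3-N6, drawn triple in the nitrile oxide, is drawn double in the product. The varied group sits directly on C3, an atom that takes a new bond, and O9 stands two bonds away from C3. How far does the barrier move? Does the change reach C3-O5, does it reach O9-C7, and do the charges on the reacting atoms differ?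

For the energies in this discussion, energies are given in electronic energy at ωB97M-V/def2-TZVP//B3LYP-D3(BJ)/def2-SVP in the gas phase, unless something else is named, and a barrier is counted from the separated molecules. In the calculation, from the hydrogen member to the methyl member the barrier in electronic energy above the separated molecules at ωB97M-V/def2-TZVP//B3LYP-D3(BJ)/def2-SVP in the gas phase goes down by 5.2 kcal/mol, from 15.2 kcal/mol to 10.0 kcal/mol.

Now the two saddle points, where by bond order is meant the Wiberg bond order in the IAO basis, by charge the IAO charge, at B3LYP-D3(BJ)/def2-SVP. The transition state is early in both members. At the carbon that carries the varied group, the question concerns the new bond to the carbonyl oxygen: C3-O5 at the transition state of the hydrogen member, 1.89 Å, is shorter than that bond at the transition state of the methyl member, 1.93 Å. The other new bond is O9-C7, and O9-C7 at the transition state of the methyl member, 2.14 Å, is shorter than that bond at the transition state of the hydrogen member, 2.23 Å. Within the hydrogen member, O9-C7 at the transition state of the hydrogen member, 2.23 Å, is longer than C3-O5, 1.89 Å. Within the methyl member, O9-C7 at the transition state of the methyl member, 2.14 Å, is longer than C3-O5, 1.93 Å, and C3-O5 and O9-C7 are about equally far along at the transition state of the methyl member.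

The charges come next, on the two atoms joined by the new bond at the substituted carbon: the charge on C3 at the transition state of the hydrogen member, 0.01 e, is more negative than that at the transition state of the methyl member, 0.20 e, and the charge on O5 at the transition state of the hydrogen member, -0.37 e, is more positive than that at the transition state of the methyl member, -0.40 e. At the other new bond, the two members are about the same in the charge on O9 and the charge on C7, all at the transition state.

The step ends in the ring product, and the reaction energy in electronic energy between the separate, relaxed molecules of the two sides at ωB97M-V/def2-TZVP//B3LYP-D3(BJ)/def2-SVP in the gas phase for the methyl member, -39.6 kcal/mol, is lower than that for the hydrogen member, -37.1 kcal/mol. A second pair of barriers can be set beside the first: the barrier in electronic energy above the separated molecules at B3LYP-D3(BJ)/def2-SVP in the gas phase for the methyl member, 8.1 kcal/mol, is lower than that for the hydrogen member, 12.4 kcal/mol.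

And the distances at the transition state: which of them goes with the barrier in this pair?

In this pair the lower barrier in electronic energy above the separated molecules at ωB97M-V/def2-TZVP//B3LYP-D3(BJ)/def2-SVP in the gas phase goes with the shorter O9-C7 distance at the transition state.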